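`CCOC(=O)[C:7]1=[CH:4][C:5](=O)[C@H:3]1F`

Fluorine and a hydrogen on C3, the ethyl ester group on C7, a lone hydrogen on C4 and a carbonyl oxygen on C5: these are the groups that sit on the reacting atoms of `CCOC(=O)[C:7]1=[CH:4][C:5](=O)[C@H:3]1F>>CCOC(=O)/[C:7]([CH:4]=[C:5]=O)=[CH:3]/F`. In the reactant, C3, C4, C5 and C7 make up a four-membered ring. C3 is bonded to both C5 and C7, and the ring's double bond joins C4 and C7.

Reading across to the product, C5-C3 breaks and the ring is gone. C5-C4 rises to a double bond, C7-C3 rises to a double bond, and C4-C7 drops to a single bond. C3 keeps its fluorine and its hydrogen, C7 keeps the ester group and C5 keeps its oxygen, so the former ring atoms end up as an open chain. As drawn, from left to right, this step is an electrocyclic ring opening of a cyclobutenone to a vinylketene.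

The saddle point and the minima on both sides were optimised at B3LYP-D3(BJ)/def2-SVP, and every other level named here is a single point on those geometries. Two questions are open for this one saddle point. How far does the barrier differ from level to level? And how far does the reaction energy differ?

Energies are given in electronic energy at B3LYP-D3(BJ)/def2-SVP in the gas phase, unless something else is named, and a barrier is counted from the reactant at its lowest located minimum. Take the dispersion term to begin with: at B3LYP-D3(BJ)/def2-SVP, in electronic energy, the D3(BJ) dispersion term moves the barrier, counted from the reactant at its lowest located minimum, by 0.5 kcal/mol, which counts as about the same. With a change of basis set, set against B3LYP-D3(BJ)/def2-SVP, B3LYP-D3(BJ)/def2-TZVP//B3LYP-D3(BJ)/def2-SVP moves the barrier, counted from the reactant at its lowest located minimum, by 0.5 kcal/mol, which counts as about the same, both in electronic energy in the gas phase. With a change of both functional and basis set, set against B3LYP-D3(BJ)/def2-SVP, M06-2X/6-311+G(d,p)//B3LYP-D3(BJ)/def2-SVP raises the barrier, counted from the reactant at its lowest located minimum, by 3.0 kcal/mol, both in electronic energy in the gas phase. With a change of functional on the same basis set, set against B3LYP-D3(BJ)/def2-SVP, ωB97X-D/def2-SVP//B3LYP-D3(BJ)/def2-SVP raises the barrier, counted from the reactant at its lowest located minimum, by 5.2 kcal/mol, both in electronic energy in the gas phase.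

The computed barriers themselves come in the same order of levels. The reference value is a 32.1 kcal/mol barrier in electronic energy above the reactant at its lowest located minimum at B3LYP-D3(BJ)/def2-SVP in the gas phase. Next comes a 32.5 kcal/mol barrier in electronic energy above the reactant at its lowest located minimum at B3LYP/def2-SVP//B3LYP-D3(BJ)/def2-SVP in the gas phase. After it stands a 31.6 kcal/mol barrier in electronic energy above the reactant at its lowest located minimum at B3LYP-D3(BJ)/def2-TZVP//B3LYP-D3(BJ)/def2-SVP in the gas phase. The calculation then yields a 35.1 kcal/mol barrier in electronic energy above the reactant at its lowest located minimum at M06-2X/6-311+G(d,p)//B3LYP-D3(BJ)/def2-SVP in the gas phase. The series closes with a 37.2 kcal/mol barrier in electronic energy above the reactant at its lowest located minimum at ωB97X-D/def2-SVP//B3LYP-D3(BJ)/def2-SVP in the gas phase.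

The second question concerns the two sides of the reaction, and the levels keep their order. The calculation opens with a reaction energy of -14.3 kcal/mol in electronic energy between the separate, relaxed molecules of the two sides at B3LYP-D3(BJ)/def2-SVP in the gas phase. Next comes a reaction energy of -13.5 kcal/mol in electronic energy between the separate, relaxed molecules of the two sides at B3LYP/def2-SVP//B3LYP-D3(BJ)/def2-SVP in the gas phase. After it stands a reaction energy of -13.9 kcal/mol in electronic energy between the separate, relaxed molecules of the two sides at B3LYP-D3(BJ)/def2-TZVP//B3LYP-D3(BJ)/def2-SVP in the gas phase. Then follows a reaction energy of -11.5 kcal/mol in electronic energy between the separate, relaxed molecules of the two sides at M06-2X/6-311+G(d,p)//B3LYP-D3(BJ)/def2-SVP in the gas phase. The series closes with a reaction energy of -9.2 kcal/mol in electronic energy between the separate, relaxed molecules of the two sides at ωB97X-D/def2-SVP//B3LYP-D3(BJ)/def2-SVP in the gas phase.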